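`CC[N+:3](=[CH2:8])[O-:4].O=C1OC[CH:5]=[CH:6]1>>CC[N:3]1[CH2:8][C@@H:6]2C(=O)OC[C@@H:5]2[O:4]1`

`C1CC1[N+:3](=[CH2:8])[O-:4].O=C1OC[CH:5]=[CH:6]1>>O=C1OC[C@@H:5]2[O:4][N:3](C3CC3)[CH2:8][C@H:6]12`

Read from left to right, both reactions drawn here are of one class: each is a 1,3-dipolar cycloaddition of a nitrone to an alkene.

The alkene partner stays the same in the ethyl member and the cyclopropyl member: a five-membered lactone ring with a double bond between C5 and C6. C6 sits next to the carbonyl carbon, and C5 sits next to the ring methylene that carries the ring oxygen. The nitrone core stays the same as well: a methylene end, C8, is double-bonded to N3, which has the formal plus charge, and O4, on N3, has the formal minus charge. In both reactions two bonds form, C8-C6 and O4-C5. C8-N3 drops to a single bond, C6-C5 drops to a single bond, and the two formal charges are gone. The one change is the group on N3: an ethyl group in the ethyl member, a cyclopropyl ring in the cyclopropyl member. Each is joined to N3 through one carbon. N3 takes part in neither new bond; it stands between C8 and O4, so the changed group sits on an atom next to both of those reacting ends. Each product has a new five-membered ring of O4, N3, C8, C6 and C5, fused to the lactone at C6-C5, with the ethyl group or the cyclopropyl ring on a neutral ring nitrogen.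

At 1.0 kcal/mol or less a gap counts as too close to call; the level and the medium stay the same throughout: B3LYP-D3(BJ)/def2-SVP, in the gas phase; each structure is optimised at B3LYP-D3(BJ)/def2-SVP, and the harmonic frequencies are computed on it at the same level; a barrier means, for both members, the height above the separated molecules; to get the zero-point-corrected energy, the harmonic vibrations' zero-point energy is added to the electronic energy. The members are compared by their endo transition states, and the exo ones are left out.

In electronic energy the calculation gives 3.6 kcal/mol for the ethyl member and 5.8 kcal/mol for the cyclopropyl member, a gap of 2.2 kcal/mol with the ethyl member as the lower.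

The ethyl member comes to a barrier of 5.5 kcal/mol in the zero-point-corrected energy, the cyclopropyl member to one of 7.5 kcal/mol: the two lie 2.0 kcal/mol apart, and the ethyl member has the lower barrier.

The ethyl member's barrier moves by +1.9 kcal/mol from electronic energy to the zero-point-corrected energy, the cyclopropyl member's by +1.7 kcal/mol; the gap, the cyclopropyl member's barrier less the ethyl member's, goes from +2.2 kcal/mol to +2.0 kcal/mol: a move of 0.2 kcal/mol.

Across 161 counted pairs of 208 reactions in this class, 1.6 kcal/mol is the median size of a barrier's move and 0.2 kcal/mol that of a gap's; eight of ten gaps move by 0.4 kcal/mol or less; of the 97 pairs whose gap is called in electronic energy, the order is kept in the zero-point-corrected energy by 88, turned round by none and too close to call for 9; the count holds this pair too.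

Should a further pair of this class come up, the gap in electronic energy stands for the gap in the zero-point-corrected energy, give or take 0.4 kcal/mol in eight cases of ten; the barriers themselves move at least twice as far: 1.6 kcal/mol in the median against 0.2 kcal/mol; these numbers are on the change of the kind of energy alone, not on how true the harmonic treatment is.

With 0.2 kcal/mol, the move of this pair's gap lies within the 0.4 kcal/mol that eight of ten keep; and the order stands: the lower barrier is the ethyl member's in electronic energy and in the zero-point-corrected energy.

How often such an estimate holds was counted on some computed cases of the class; for further cases it may hold less often.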